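`COC(=O)C[C:2](=[CH2:4])[CH2:7][B-:9](F)(F)[N+:1](C)=[CH2:6]`

The ring in which the bonds change has six atoms, C4, C2, C7, B9, N1 and C6, and it is there to be read in the (methoxycarbonyl)methyl member as drawn: `COC(=O)C[C:2](=[CH2:4])[CH2:7][B-:9](F)(F)[N+:1](C)=[CH2:6]>>COC(=O)C[C:2]([CH2:4][CH2:6][N:1](C)[B:9](F)F)=[CH2:7]`. I read this like any scheme from the bench. C4-C6 forms and C7-B9 breaks. N1-C6 drops to a single bond, C4-C2 drops to a single bond, and C2-C7 rises to a double bond. The formal charges on B9 and N1 are gone in the product.

The partner in the 3-cyanophenyl member is `[CH2:4]=[C:2]([CH2:7][B-:9](F)(F)[N+:1](=[CH2:6])C)c1cccc(C#N)c1`, with the same ring atoms and one change: a 3-cyanophenyl group stands on C2 in place of the (methoxycarbonyl)methyl group. C2 itself neither gains nor loses a neighbour, but it is bonded to C4, which gains one, and to C7, which loses one. The swap is therefore right next to both bonds that change. What does it do to the barrier? Do the two bonds stand differently at the saddle point? Where does the step end?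

For the energies, unless something else is named, an energy here is an electronic energy at ωB97M-V/def2-TZVP on geometries from B3LYP-D3(BJ)/def2-SVP in the gas phase and a barrier is counted from the reactant at its lowest located minimum. On the barrier, from the 3-cyanophenyl member to the (methoxycarbonyl)methyl member the barrier in electronic energy above the reactant at its lowest located minimum at ωB97M-V/def2-TZVP//B3LYP-D3(BJ)/def2-SVP in the gas phase goes up by 1.1 kcal/mol, from 8.9 kcal/mol to 10.0 kcal/mol.

Now the saddle point of each member. C4 is the neighbour of C2 that takes on a new bond, and the bond to ask about next is C4-C6: how long is it, and how far has it come? Then C7-B9, on the other side of C2, with the same two questions. By bond order is meant the Wiberg bond order in the IAO basis, at B3LYP-D3(BJ)/def2-SVP. Put side by side, the two members are about the same in the C4-C6 distance, the C7-B9 distance, the share of its change in bond order that C4-C6 has made and the share of its change in bond order that C7-B9 has made, all at the transition state.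

Within each member, which of the two bonds has moved further? C4-C6 is further along than C7-B9 at the transition state of the 3-cyanophenyl member, and C4-C6 is further along than C7-B9 at the transition state of the (methoxycarbonyl)methyl member. And where on the path does the saddle point sit? The transition state is early in both members.

Next, the far end of the step, where a neutral boron-nitrogen unit hangs from the chain and the new double bond stands at the end of it. The reaction energy in electronic energy between the reactant and the product, each at its lowest located minimum at ωB97M-V/def2-TZVP//B3LYP-D3(BJ)/def2-SVP in the gas phase for the (methoxycarbonyl)methyl member, -21.5 kcal/mol, is higher than that for the 3-cyanophenyl member, -23.8 kcal/mol.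

The two barriers can also be set side by side a second way: the barrier in electronic energy above the reactant at its lowest located minimum at B3LYP-D3(BJ)/def2-SVP in the gas phase for the 3-cyanophenyl member, 4.7 kcal/mol, is lower than that for the (methoxycarbonyl)methyl member, 6.6 kcal/mol.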